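In `O=c1o[cH:8][cH:2][cH:3][c:9]1F.c1csc([C:7]#[CH:4])c1>>O=C1O[C@H:8]2[CH:2]=[CH:3][C@:9]1(F)[C:7](c1cccs1)=[CH:4]2`, the bonds to be made are C9-C7 and C8-C4. As drawn, from left to right, this step is a Diels-Alder reaction of a 2-pyrone with an alkyne. No bond has to be broken outright: every other change is one of bond order between atoms that stay bonded. The pyrone `O=c1o[cH:8][cH:2][cH:3][c:9]1F` is a six-membered ring of five carbons and one oxygen, with a carbonyl carbon between the ring oxygen and C9. C8 stands on the other side of the ring oxygen and carries a hydrogen. C2 and C3 each carry a hydrogen as well, and C9 carries a fluorine. In the drawing with localised double bonds, C2-C8 and C9-C3 are double and C3-C2 is single. The alkyne `c1csc([C:7]#[CH:4])c1` has a triple bond between C4, which carries a hydrogen, and C7, which is attached to a thiophene ring at the ring carbon next to sulfur. The new bond C9-C7 joins the fluorine-bearing carbon to the thiophene-bearing carbon, and the new bond C8-C4 joins the oxygen-bearing carbon to the hydrogen-bearing end of the alkyne. C2-C8 drops to a single bond, C9-C3 drops to a single bond, and C3-C2 rises to a double bond. C7-C4 is a double bond in the product `O=C1O[C@H:8]2[CH:2]=[CH:3][C@:9]1(F)[C:7](c1cccs1)=[CH:4]2`, a bicyclic lactone. Its bridgeheads, C8 and C9, are linked by three two-atom bridges: C2 and C3, C4 and C7, and the ring oxygen with the carbonyl carbon. The comparison is of electronic energies in the gas phase; one set of geometries, optimised at B3LYP-D3(BJ)/def2-SVP, serves both levels; reaction energies are differences between the separate, relaxed molecules of the two sides. This step's reaction energy is -38.3 kcal/mol at B3LYP-D3(BJ)/def2-SVP and -30.6 kcal/mol at B3LYP-D3(BJ)/def2-TZVP: the reaction energy shifts by +7.7 kcal/mol. Among the 389 steps counted for this class, shifts run from +6.3 kcal/mol to +8.0 kcal/mol in eight cases of ten, with a median of +7.0 kcal/mol; among those counted, this step lies inside that span. Given a further step of the class, the class's rule gives that step's reaction energy at B3LYP-D3(BJ)/def2-TZVP as the one at B3LYP-D3(BJ)/def2-SVP plus 7.0 kcal/mol, give or take 1.0 kcal/mol, that span's farthest reach from its median; what the margin covers is the shift's spread among the counted steps, not the error of either level. This step by the rule: -38.3 kcal/mol plus 7.0 kcal/mol comes to -31.3 kcal/mol, where B3LYP-D3(BJ)/def2-TZVP gives -30.6 kcal/mol; the difference, 0.7 kcal/mol, is inside the margin. This step's reaction energy is better taken from ωB97M-V/def2-TZVP, which on the same geometries gives -39.8 kcal/mol.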